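`[CH:9]#[N+:7][NH-:2].O=[N+]([O-])/[CH:6]=[CH:5]/C1CC1`

A ring of five atoms, C9, N7, N2, C6 and C5, carries every bond change at the transition state of the step `[CH:9]#[N+:7][NH-:2].O=[N+]([O-])/[CH:6]=[CH:5]/C1CC1>>O=[N+]([O-])[C@H:6]1[NH:2][N:7]=[CH:9][C@@H:5]1C1CC1`. Three of these atoms come from the chain C9, N7, N2. C9 carries one hydrogen and is triple-bonded to N7, N7 bears a formal positive charge, and N2 carries one hydrogen and a formal negative charge. The alkene supplies the other two atoms. C6 carries the nitro group, C5 carries the cyclopropyl group, and each of the two carbons has one hydrogen; the two groups stand trans across C5-C6 as drawn.

The chain has a carbon end, C9, and a nitrogen end, N2, and the alkene offers two carbons for them to bond to. The drawn product joins C9 to C5 and N2 to C6, so the nitro-bearing carbon ends up beside nitrogen and the cyclopropyl-bearing carbon beside C9. Two bonds form in this step, C9-C5 and N2-C6. C9-N7 drops from the triple bond of the chain to a double bond, and C5-C6 drops to a single bond. N7-N2 is drawn as a single bond on both sides.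

The product as drawn is a five-membered ring, read round as C6, N2, N7, C9, C5 and back to C6. N7 and N2 carry no formal charge there. Every hydrogen stays on the atom that held it in the partners, and no atom leaves, so the product contains all the atoms of both partners. C5 and C6 are stereocentres in the product as drawn. The nitro group and the cyclopropyl group stay whole, on C6 and C5 respectively.

Each number in a solvent rests on single points at the gas-phase geometries, in electronic energy at B3LYP-D3(BJ)/def2-SVP, and is set against the gas phase; the barrier is counted from the complex of the two partners; up to 0.5 kcal/mol counts as about the same. For this step the calculation gives a barrier of 11.1 kcal/mol in the gas phase. Acetonitrile lowers the barrier by 2.5 kcal/mol in the conductor-like model and lowers it by 2.5 kcal/mol in SMD. Toluene lowers the barrier by 1.4 kcal/mol in the conductor-like model and lowers it by 1.2 kcal/mol in SMD. Acetonitrile leaves the barrier 1.1 kcal/mol below where toluene leaves it, both in the conductor-like model. The charges are IAO charges. The labelled atoms are C9, N7 and N2 of the three-atom chain and C5 and C6 of the alkene, and at them C9-C5 and N2-C6 form, C9-N7 drops to a double bond and C5-C6 drops to a single bond. At the transition state the labelled atoms bear 0.24 e less charge, signs aside, than at the reactant end of the path. Of every 100 steps computed alike whose labelled atoms bear over 0.10 e less charge, signs aside, at the transition state, acetonitrile in the conductor-like model lowers the barrier in 31, leaves it about the same in 37 and raises it in 32: this step is one of the 31 with the lower barrier; in SMD acetonitrile lowers this step's barrier.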